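`N#C[C:4]#[C:5][CH2:3][OH:6]`

The reactant carries a cyano group on C4, one end of the alkyne, and a hydroxyl group on the methylene carbon C3, which is joined to the other alkyne carbon, C5: `N#C[C:4]#[C:5][CH2:3][OH:6]>>N#C[C:4](=[C:5]=[CH2:3])[OH:6]`. The steps classed with this one are steps that start from one molecule, taken from two public data sets and computed anew; they share one pattern of bonds with it: a carbon-oxygen bond forms, a carbon-oxygen bond breaks, a carbon-carbon single bond becomes a double bond and a carbon-carbon triple bond becomes a double bond. For the class it counts which bonds change and which of them share an atom, nothing else in the molecule; no member has more than 8 non-hydrogen atoms. The reactant is a primary propargylic alcohol, four carbons in a row with the nitrile nitrogen at one end and the hydroxyl oxygen O6 at the other. C3 bears two hydrogens, O6 bears one, and C5 carries no group of its own, only its bonds to C3 and C4. As drawn, O6 stands two bonds from C5 and three from C4. In the step the O6-C3 bond breaks and a new O6-C4 bond forms. C4-C5 drops from a triple to a double bond, and C3-C5 rises from a single to a double bond. At the saddle point the reacting atoms O6, C3, C5 and C4 form a ring of four atoms. The product is an allene centred on C5: C4 now bears the hydroxyl and cyano groups, and C3 is a methylene end. Measured from the minimum at the reactant end of the path, the two barriers share one level, B3LYP-D3(BJ)/def2-SVP in the gas phase, which also gave geometries and harmonic frequencies; in this class one molecule passes through the saddle point. Vibrations keep half a quantum each even at absolute zero: the zero-point energy; its change on the way to the saddle point goes into the barrier. This step's barrier is 70.5 kcal/mol in electronic energy and 68.4 kcal/mol with zero-point energy: a correction of -2.1 kcal/mol. Four in five of 33 counted steps of the class show a correction from -2.1 kcal/mol to -1.5 kcal/mol, median -1.7 kcal/mol; this step's correction lies at the lower end of that range. With 1.7 kcal/mol taken off, the electronic barrier met the barrier with zero-point energy within 0.4 kcal/mol in at least four of five counted steps; the same serves for a further step of the class. Checked on this step itself: 68.8 kcal/mol from the rule, 68.4 kcal/mol from the calculation, a distance of 0.4 kcal/mol, inside the margin.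

How often such an estimate holds was counted on some computed cases of the class; for further cases it may hold less often.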